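The structures as drawn already show where the two partners differ. In `CN(C)C(=O)[CH:7]=[N+:3]=[N-:1]` the three atoms of the reacting chain are C7, N3 and N1. The dimethylamide group sits on C7, which also carries one hydrogen, while N1, the terminal nitrogen, bears no substituent. As drawn, N3 holds a formal positive charge and N1 a formal negative one. The other molecule, `COC[C:9]#[CH:8]`, is a terminal alkyne: C8 carries one hydrogen and C9 carries the methoxymethyl group.

These two molecules can meet in two orientations, and each path makes two new bonds, one from C7 and one from N1. On the path named substituted carbon at carbon, C7 bonds to C9 and N1 bonds to C8: `CN(C)C(=O)[CH:7]=[N+:3]=[N-:1].COC[C:9]#[CH:8]>>COC[C:9]1=[CH:8][N:1]=[N:3][C@@H:7]1C(=O)N(C)C`. On the path named substituted carbon at nitrogen, C7 bonds to C8 and N1 bonds to C9: `CN(C)C(=O)[CH:7]=[N+:3]=[N-:1].COC[C:9]#[CH:8]>>COC[C:9]1=[CH:8][C@H:7](C(=O)N(C)C)[N:3]=[N:1]1`. Both products hold a five-membered ring with a double bond between N1 and N3, the double bond between C7 and N3 becomes a single bond, and the triple bond of the alkyne becomes a double bond between C8 and C9. In both, C7 is a ring carbon bearing the dimethylamide group and one hydrogen. The products differ in the neighbours of that carbon: C9 with its methoxymethyl group stands next to C7 in one ring and next to N1 in the other.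

The forecaster reasoned, mistakenly, that N1 would keep the largest share of the filled frontier orbital of the diazo molecule; in a diazo compound that share lies on the carbon, here C7. The forecaster reasoned that the alkyne would behave like a simple alkyl alkyne, with the larger filled-orbital coefficient on C8 and the larger empty-orbital coefficient on C9. It reasoned that both orbital matchings would then point the same way, to a bond from C7 to C8 and a bond from N1 to C9. The forecaster argued that the dimethylamide and methoxymethyl groups would get in each other's way if C7 approached C9. It judged that the methoxymethyl group would meet nothing to collide with at the small nitrogen end. The forecaster expected that the substituted carbon at nitrogen path would have the lower barrier.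

What follows is electronic energy at ωB97M-V/def2-TZVP on geometries from B3LYP-D3(BJ)/def2-SVP in the gas phase, with each barrier counted from the separated molecules, wherever nothing else is named. On the barriers, the blind forecast that the substituted carbon at nitrogen path would have the lower barrier does not hold: the barrier in electronic energy above the separated molecules at ωB97M-V/def2-TZVP//B3LYP-D3(BJ)/def2-SVP in the gas phase on the substituted carbon at nitrogen path, 18.8 kcal/mol, and that on the substituted carbon at carbon path, 18.3 kcal/mol, are about the same.

Both transition states have the reacting atoms in a ring of five atoms, and both are s-trans, with the oxygen of the carbonyl group on C7 on the side of its bond to C7 away from the double bond C7-N3. In the optimised geometries, the forming bonds measure 2.21 Å for C7-C9 and 2.28 Å for N1-C8 at the transition state of the substituted carbon at carbon path, against 2.19 Å for C7-C8 and 2.35 Å for N1-C9 at the transition state of the substituted carbon at nitrogen path.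

Returning to the energies, the barrier in electronic energy above the separated molecules at ωB97M-V/def2-TZVP//B3LYP-D3(BJ)/def2-SVP in the gas phase of the substituted carbon at carbon path and that of the substituted carbon at nitrogen path lie 0.5 kcal/mol apart, which counts as about the same. The substituted carbon at carbon path and the substituted carbon at nitrogen path lie too close to name a winner.

The distribution of charge at the saddle points is the next question. The bond orders are of Wiberg's kind, in the IAO basis and the charges are IAO charges, at B3LYP-D3(BJ)/def2-SVP. As for the position along each path, the transition state is early in both paths. For the atoms of the diazo molecule, the two paths are about the same in the charge on C7 and the charge on N1, all at the transition state. The alkyne carbons can then be compared atom by atom. On one path they carry -0.05 e on C9 at the transition state of the substituted carbon at carbon path and -0.24 e on C8. The same two atoms on the other path carry -0.08 e on C9 at the transition state of the substituted carbon at nitrogen path and -0.24 e on C8.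

Beyond the saddle points stand the two products, and there the reaction energy in electronic energy between the separate, relaxed molecules of the two sides at ωB97M-V/def2-TZVP//B3LYP-D3(BJ)/def2-SVP in the gas phase on the substituted carbon at nitrogen path, -51.9 kcal/mol, is higher than that on the substituted carbon at carbon path, -53.1 kcal/mol. A second comparison of the barriers stands beside the first: the barrier in electronic energy above the separated molecules at B3LYP-D3(BJ)/def2-SVP in the gas phase on the substituted carbon at nitrogen path, 14.0 kcal/mol, is higher than that on the substituted carbon at carbon path, 12.7 kcal/mol.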